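Right, everyone, start with the bonds. You have to make two of them in `Fc1ccccc1/[CH:3]=[S+:6]/[O-:7].CS[CH:2]=[CH2:5]>>CS[C@H:2]1[C@H:3](c2ccccc2F)[S:6][O:7][CH2:5]1`: C3-C2 and O7-C5. You have to break none outright. Read the drawing and you see that C3-S6 drops to a single bond, and C2-C5 drops to a single bond. The step drawn here, read from left to right, is a 1,3-dipolar cycloaddition of a sulfine (a thiocarbonyl oxide) to an alkene.

Now read the partners. In `[O-:7]/[S+:6]=[CH:3]/c1ccccc1F` the carbon C3 carries an aryl ring with a fluorine on it, C3 is doubly bonded to S6, and S6 holds O7. The formal charges sit on this chain: plus on S6, minus on O7. In `[CH2:5]=[CH:2]SC` you have a double bond between C2 and C5; C2 carries the methylthio group, and C5 is a methylene end. C3 is joined to C2 and O7 to C5, so a ring closes. The product `CS[C@@H:2]1[CH2:5][O:7][S:6][C@H:3]1c1ccccc1F` holds a ring of five atoms and carries no formal charge. Walk round that ring in your head: C2, C3, S6, O7, C5, and back to C2. The aryl ring stays on C3, and the methylthio group stays on C2. The transition state here is the exo one, its reacting atoms forming a ring of five atoms.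

Now walk the path from the reactant end, and keep in mind that what follows is electronic energy at B3LYP-D3(BJ)/def2-SVP in the gas phase wherever nothing else is named, with each barrier counted from the complex of the two partners. Also, bond orders are Wiberg bond orders in the IAO basis. Keep your eyes on the two pairs that have to meet, C3 with C2 and O7 with C5. 25% into the stretch of the path in which the bonds change, the electronic energy at B3LYP-D3(BJ)/def2-SVP in the gas phase stands at 17.4 kcal/mol above the complex of the two partners; C3-C2 is 2.52 Å long (bond order 0.13), O7-C5 is 2.23 Å long (0.17).

Where does the transition state lie? The transition state comes at 46% of the stretch of the path in which the bonds change. How high does it stand? The calculation gives a barrier in electronic energy above the complex of the two partners at B3LYP-D3(BJ)/def2-SVP in the gas phase that comes to 21.9 kcal/mol. Beside it stands a barrier in electronic energy above the complex of the two partners at ωB97M-V/def2-TZVP//B3LYP-D3(BJ)/def2-SVP in the gas phase that comes to 29.3 kcal/mol. Is that transition state early or late? Judged by how far the bond changes have come, the transition state is early. The path runs in one stage.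

Now return to the same atoms, C3 with C2 and O7 with C5. 100% into the stretch of the path in which the bonds change, the electronic energy at B3LYP-D3(BJ)/def2-SVP in the gas phase stands at 16.2 kcal/mol below the complex of the two partners; C3-C2 is 1.76 Å long (bond order 0.88), O7-C5 is 1.45 Å long (0.95). At 100% of that stretch the path is not yet at its end: the energy there lies 11.0 kcal/mol above the minimum at the product end of the path. The computed step carries a -27.2 kcal/mol reaction energy in electronic energy between the minima at the two ends of the path at B3LYP-D3(BJ)/def2-SVP in the gas phase.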